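`[CH2:2]=[S+:1][O-:9].C/[CH:8]=[CH:7]\c1ccncc1`

Right, everybody, eyes on the drawing. Take the two partners one at a time. In the smaller one, S1 stands in the middle of a chain of three atoms, with the methylene end C2 on one side and O9 on the other; S1 carries a formal plus charge and O9 a formal minus charge. The other partner is an alkene, and its double bond joins C7 and C8. C8 bears a methyl group, C7 bears a pyridine ring, and each of these two carbons keeps one hydrogen. You can read the whole step off this line: `[CH2:2]=[S+:1][O-:9].C/[CH:8]=[CH:7]\c1ccncc1>>C[C@@H:8]1[O:9][S:1][CH2:2][C@@H:7]1c1ccncc1`. What kind of step is this? As drawn, from left to right, this step is a 1,3-dipolar cycloaddition of a sulfine (a thiocarbonyl oxide) to an alkene.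

Now count with me. Two bonds form, C2-C7 and O9-C8. Notice which ends meet: the methylene carbon goes to the carbon with the pyridine ring, and the oxygen goes to the carbon with the methyl group. C7-C8 drops to a single bond, and C2-S1 drops to a single bond too. Walk round the product with your finger: C2, S1, O9, C8, C7 and back to C2, a five-membered ring. The methyl group sits on C8 and the pyridine ring on C7, and both of these carbons are stereocentres as drawn. The formal charges on S1 and O9 are gone. The transition state is endo, with the methyl group as the reference, and there the reacting atoms form a ring of five.

Two conventions for what comes next. Energies are given in electronic energy at B3LYP-D3(BJ)/def2-SVP in the gas phase, unless something else is named, and a barrier is counted from the complex of the two partners. Likewise, the charges are IAO charges and the bond orders are of Wiberg's kind, in the IAO basis.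

Now put your eye on C2-C7 and O9-C8 as you walk along the path: at 3% of the stretch of the path in which the bonds change the electronic energy at B3LYP-D3(BJ)/def2-SVP in the gas phase is 8.6 kcal/mol above the complex of the two partners, with C2-C7 at 2.75 Å (bond order 0.05), O9-C8 at 2.56 Å (0.06).

How high is the climb? The calculation gives a barrier of 17.9 kcal/mol in electronic energy above the complex of the two partners at B3LYP-D3(BJ)/def2-SVP in the gas phase. Beside it stands a barrier of 25.1 kcal/mol in electronic energy above the complex of the two partners at ωB97M-V/def2-TZVP//B3LYP-D3(BJ)/def2-SVP in the gas phase.

Where does the transition state lie? The transition state comes at 44% of the stretch of the path in which the bonds change. Judged by how far the bond changes have come, the transition state is early. Along the path the bonds change in one stage.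

How do C2-C7 and O9-C8 stand on the other side of the saddle point? In the calculation, at 75% of the stretch of the path in which the bonds change the electronic energy at B3LYP-D3(BJ)/def2-SVP in the gas phase is 0.6 kcal/mol above the complex of the two partners, with C2-C7 at 1.84 Å (bond order 0.82), O9-C8 at 1.87 Å (0.70). The point at 75% of that stretch is not the path's end: its energy stands 34.1 kcal/mol above the minimum at the product end of the path. Overall, the step has a -33.5 kcal/mol reaction energy in electronic energy between the minima at the two ends of the path at B3LYP-D3(BJ)/def2-SVP in the gas phase. The def2-SVP basis is too small for the bonds of oxidised sulfur. This step's reaction energy is better taken from ωB97M-V/def2-TZVP, which on the same geometries gives -29.2 kcal/mol.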